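What becomes of this sulfur ylide in its elimination step, and how high is the barrier of that step?

Start with the reactant, `CC[S+:5]([CH2:6][CH3:7])[CH-:8]c1cc(F)cc(F)c1`, and look at what sits on the reacting atoms. S5 carries the formal positive charge and three carbon neighbours: an ethyl group at the far side of the reaction, the methylene carbon C6, and the ylide carbon C8. C6 is joined to the methyl carbon C7, which stands one carbon away from S5 and bears H7 along with two further hydrogens. C8 carries the formal negative charge, a single hydrogen, and a phenyl ring with fluorine at both meta positions.

The whole step, as drawn, is `CC[S+:5]([CH2:6][CH3:7])[CH-:8]c1cc(F)cc(F)c1>>[CH2:7]=[CH2:6].CC[S:5][CH2:8]c1cc(F)cc(F)c1`.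

As drawn, from left to right, this step is an alpha',beta elimination of a free sulfonium ylide over five centres, the ylide carbon taking the beta hydrogen, giving an alkene and a sulfide.

Two bonds break here, H7-C7 and C6-S5, and one new bond forms, H7-C8. The bond C7-C6 rises to a double bond. What is new on the right is ethene, `[CH2:7]=[CH2:6]`, with C6 and C7 each bearing two hydrogens, and the sulfide `CC[S:5][CH2:8]c1cc(F)cc(F)c1`. In that sulfide S5 is neutral with two carbon neighbours, and C8, neutral as well, has gained H7 as its second hydrogen.

Measured from the reactant at its lowest located minimum, the two barriers share one level, B3LYP-D3(BJ)/def2-SVP, which also gave geometries and harmonic frequencies; the gas counts as ideal, 1 atm, 298.15 K; in this class one molecule passes through the saddle point.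

The Gibbs free energy of activation is the electronic barrier plus the changes in zero-point energy and thermal enthalpy, plus the entropy term, which is minus the temperature times the change in entropy.

This step's correction, -1.7 kcal/mol, is the barrier in free energy, 13.0 kcal/mol, less the electronic barrier, 14.7 kcal/mol.

The median of the corrections over 62 counted steps of this class is -1.9 kcal/mol; between -2.4 kcal/mol and -1.3 kcal/mol lie four of five; the step told here lies inside that range.

For a further step of the class: its electronic barrier less 1.9 kcal/mol, margin 0.6 kcal/mol: enough in at least four of five counted steps.

Here: 14.7 kcal/mol less 1.9 kcal/mol leaves 12.8 kcal/mol, against 13.0 kcal/mol computed: 0.2 kcal/mol apart, inside the margin. With the geometries unchanged, a better level, ωB97M-V/def2-TZVP, gives this step an electronic barrier of 24.6 kcal/mol.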